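The reactant `C[c:5]1o[cH:7][cH:1][c:2]1N` is a five-membered ring with one oxygen atom. C5 and C7 are the two carbons bonded to that oxygen. C5 bears a methyl group, C7 bears a hydrogen. C2, the ring neighbour of C5, bears an amino group, and C1 lies between C2 and C7 with a hydrogen of its own.

Which bonds must change? In the product `C[C@@:5]12O[C@@H:7]1[CH:1]=[C:2]2N` the bond C5-C7 forms across the ring. C5, C7 and the oxygen then make a three-membered ring, and C5, C7, C1 and C2 make a four-membered ring; the two rings share the new bond. The reacting atoms C5 and C7 at the transition state form a ring of three atoms with the bridging oxygen. In the drawing of the product the one remaining double bond stands between C1 and C2, next to the amino group.

What would one expect from these structures alone? The forecaster reasoned that the delocalised ring of the reactant would be destroyed and that two small rings would have to be paid for. It thought that the methyl and amino groups would soften this cost only marginally. The forecaster expected a product of high energy, and it inferred that the transition state should lie close to that product in geometry. The forecaster pictured the new bond forming continuously, so that no intermediate should interrupt the path.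

Before any number, the conventions. Throughout, what follows is electronic energy at B3LYP-D3(BJ)/def2-SVP in the gas phase wherever nothing else is named, with each barrier counted from the minimum at the reactant end of the path. In addition, by bond order is meant the Wiberg bond order in the IAO basis, by charge the IAO charge.

Where do C5 and C7 stand near the reactant end of the stretch? The calculation gives this answer: at 7% of the stretch of the path in which the bonds change the electronic energy at B3LYP-D3(BJ)/def2-SVP in the gas phase is 99.3 kcal/mol above the minimum at the reactant end of the path, with C5-C7 at 1.87 Å (bond order 0.23).

Where does the top of the path lie? According to the calculation, the transition state lies at 20% of the stretch of the path in which the bonds change. On the position: the blind forecast that the transition state would be late does not hold: judged by how far the bond changes have come, the transition state is early.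

How high is that top? The calculation gives a barrier of 100.7 kcal/mol in electronic energy above the minimum at the reactant end of the path at B3LYP-D3(BJ)/def2-SVP in the gas phase. A single-point energy on the same geometry gives a barrier of 96.6 kcal/mol in electronic energy above the minimum at the reactant end of the path at ωB97M-V/def2-TZVP//B3LYP-D3(BJ)/def2-SVP in the gas phase. On the height: the blind forecast of 72.0 kcal/mol for the barrier in electronic energy above the minimum at the reactant end of the path at B3LYP-D3(BJ)/def2-SVP in the gas phase came out 28.7 kcal/mol too low.

How far along is the new bond midway in its change? In the calculation C5-C7 is half changed at 33% of the stretch of the path in which the bonds change.

The thing to look at next is the distance between C5 and C7 near the product end, and the energy that goes with it. There, by the calculation, at 95% of the stretch of the path in which the bonds change the electronic energy at B3LYP-D3(BJ)/def2-SVP in the gas phase is 83.1 kcal/mol above the minimum at the reactant end of the path, with C5-C7 at 1.50 Å (bond order 0.91).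

Does the path pause anywhere between its two ends? On its shape: the blind forecast that the path would run in one stage holds: the path has a single stage.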